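`C[C@@:9]1(C2CC2)[CH:2]=[CH:5][CH2:3][S:6]1(=O)=O>>C/[C:9](C1CC1)=[CH:2]\[CH:5]=[CH2:3].O=[S:6]=O`

`CC(C)C[C@@:9]1(C)[CH:2]=[CH:5][CH2:3][S:6]1(=O)=O>>CC(C)C/[C:9](C)=[CH:2]/[CH:5]=[CH2:3].O=[S:6]=O`

The two reactions drawn here belong to one class: read from left to right, each is a cheletropic loss of sulfur dioxide from a 3-sulfolene to a diene.

The single change between the two structures is the group on C9: the cyclopropyl member carries a cyclopropyl group there, the isobutyl member an isobutyl group. Each reactant is a five-membered ring of four carbon atoms and one sulfur atom, with two oxygen atoms double-bonded to the sulfur atom. Around the ring, S6 is bonded to C9 and C3, C9 to C2, C2 to C5 by a double bond, and C5 to C3. Beside the changed group, C9 bears a methyl group and no hydrogen; C3 is a methylene carbon. In both reactions two bonds break, C9-S6 and C3-S6. C9-C2 rises to a double bond, C5-C3 rises to a double bond, and C2-C5 drops to a single bond. The changed group therefore sits directly on a reacting atom, C9, which loses its bond to S6. The isobutyl group is joined to C9 through its methylene carbon, the cyclopropyl group through a ring carbon. The products are sulfur dioxide, which keeps S6 and its two oxygen atoms, and an open-chain diene with the carbon chain C9, C2, C5, C3. Its C3 end is a terminal methylene group, and its C9 end carries the methyl group and the changed group.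

The two barriers have the same kind of zero: the reactant at its lowest located minimum; one set of geometries, from the gas phase, serves both media; all barriers here are electronic energies from one level, B3LYP-D3(BJ)/def2-SVP; a gap is called only where it is larger than 1.0 kcal/mol. The barriers in the gas phase are 19.6 kcal/mol for the cyclopropyl member and 22.5 kcal/mol for the isobutyl member; between the two lies a gap of 2.9 kcal/mol, the cyclopropyl member being the lower. In a conductor-like polarizable continuum model of acetonitrile the barrier is 21.3 kcal/mol for the cyclopropyl member and 22.8 kcal/mol for the isobutyl member, a gap of 1.5 kcal/mol with the cyclopropyl member as the lower. The cyclopropyl member's barrier moves by +1.7 kcal/mol from the gas phase to the conductor-like model of acetonitrile, the isobutyl member's by +0.3 kcal/mol; the gap between the two, counted as the isobutyl member's barrier less the cyclopropyl member's, changes from +2.9 kcal/mol to +1.5 kcal/mol, by 1.4 kcal/mol. Taking the counted pairs of the class together, 438 pairs of 294 reactions, a gap moves by 0.7 kcal/mol in the median where a barrier moves by 0.9 kcal/mol (sizes alone), and by 1.4 kcal/mol or less in eight pairs of ten; of the 266 pairs whose gap is called in the gas phase, the order in the conductor-like model of acetonitrile is the same in 214, the reverse in 1 and too close to call in 51; the count takes in this pair too. Turning to a further pair of the class, what the gap is in the gas phase serves as the estimate in the conductor-like model of acetonitrile, and eight of ten stay within 1.4 kcal/mol of that; against a gap's 0.7 kcal/mol, a barrier's own median move is 0.9 kcal/mol: more, but not twice as much; none of these numbers says how accurate the continuum model is. This pair's own move of the gap, 1.4 kcal/mol, lies within the 1.4 kcal/mol that covers eight cases of ten; the order of the two holds, with the cyclopropyl member the lower in the gas phase as in the conductor-like model of acetonitrile.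

How often such an estimate holds was counted on some computed cases of the class; for further cases it may hold less often.

The gas-phase barriers are better taken from ωB97M-V/def2-TZVP, which on the same geometries gives 34.4 kcal/mol for the cyclopropyl member and 36.0 kcal/mol for the isobutyl member. In acetonitrile, by the same solvent shifts as above, they become 36.1 kcal/mol for the cyclopropyl member and 36.3 kcal/mol for the isobutyl member, so there the two barriers are too close to rank.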